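The forecaster could see the drawn structures, the list of bonds that change and the method in use, and it could see no number from the calculation. The reaction on the page is `N[C:8](C[C:1](O)(O)[C:2](=O)O)=[O:9]>>N[C@@:8]1([O:9][C:2](=O)O)C[C:1]1(O)O`. Read it as you would read any scheme on a whiteboard. C1 carries two hydroxyl groups and the carboxylic acid carbon C2. One methylene carbon links C1 to C8, the amide carbon, and O9 is the amide oxygen. C1-C2 breaks, so the carboxyl unit leaves C1. C2-O9 forms, so that unit ends up on O9. C1-C8 forms, so a three-membered ring closes from C1, C8 and the methylene carbon. C8-O9 drops to a single bond. The amino group stays on C8, and both hydroxyl groups stay on C1.

The forecaster reasoned that nothing polar would drive this step. It argued that C1-C2 was a plain sigma bond and that C2 would be a poor migrating carbon, short of electrons. The forecaster thought the amide oxygen would be only a weak nucleophile for catching C2. It reasoned that C8 would be no nucleophile at all toward C1. The forecaster concluded that the barrier would lie above the range of ordinary pericyclic or ionic steps. It expected C1-C2 to be substantially broken at the transition state. The forecaster pictured C1-C8 as still long, since ring closure should trail the migration. It judged that bond making and bond breaking would stand about level, and it concluded that the transition state would be central.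

Now to the computed path. The level is ωB97M-V/def2-TZVP//B3LYP-D3(BJ)/def2-SVP in the gas phase and the energies are given in electronic energy, unless something else is named; a barrier is counted from the minimum at the reactant end of the path. How steep is the climb? The barrier in electronic energy above the minimum at the reactant end of the path in the gas phase, always with the saddle point and the minima on both sides as optimised at B3LYP-D3(BJ)/def2-SVP, comes to 80.7 kcal/mol at B3LYP-D3(BJ)/def2-SVP, 79.3 kcal/mol at M06-2X/def2-TZVP and 82.1 kcal/mol at ωB97M-V/def2-TZVP. The blind forecast of 66.0 kcal/mol for the barrier in electronic energy above the minimum at the reactant end of the path at ωB97M-V/def2-TZVP//B3LYP-D3(BJ)/def2-SVP in the gas phase lies 16.1 kcal/mol under the calculated value. For the overall balance, the step carries a 33.0 kcal/mol reaction energy in electronic energy between the minima at the two ends of the path at ωB97M-V/def2-TZVP//B3LYP-D3(BJ)/def2-SVP in the gas phase.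

Turn to the carbon-carbon bond that has to go. The computed structures give C1-C2 at 1.55 Å at the reactant end of the path and C1-C2 at 2.19 Å at the transition state. The forecast of 2.15 Å for C1-C2 is 0.04 Å shorter than the calculated value and counts as a hit. The ring-closing bond comes up next. The optimised structure has C1-C8 at 1.96 Å, against C1-C8 at 1.52 Å at the product end of the path. The blind forecast of 2.05 Å for C1-C8 at the transition state is 0.09 Å longer than the calculated value and counts as a hit. That leaves the bond that delivers the carboxyl unit to oxygen. Here the geometry shows C2-O9 at 1.45 Å, against C2-O9 at 1.34 Å at the product end of the path.

The charges are IAO charges and the bond orders are of Wiberg's kind, in the IAO basis, at B3LYP-D3(BJ)/def2-SVP. The two carbons of the breaking bond are worth a look, and the calculation has 0.35 e on C1 at the reactant end of the path against 0.26 e on C1 at the transition state. Its partner shows 0.49 e on C2 at the reactant end of the path against 0.57 e on C2 at the transition state. The amide oxygen carries -0.48 e on O9 at the reactant end of the path against -0.41 e on O9 at the transition state. The amide carbon carries 0.43 e on C8 at the reactant end of the path against 0.38 e on C8 at the transition state.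

Comparing the two new bonds, the bond order of C1-C8 at the transition state, 0.33, is smaller than that of C2-O9, 0.80. The two old bonds come to a bond order of 0.28 for C1-C2 at the transition state and a bond order of 0.99 for C8-O9. For the ring bond, C1-C8 has made 37% of its change in bond order. For the oxygen bond, C2-O9 has made 75% of its change in bond order. For the carbon-carbon bond on its way out, C1-C2 has made 68% of its change in bond order. C2-O9 is further along than C1-C8 at the transition state, and along the path C2-O9 changes before C1-C8. The path runs in one stage. On average the three forming and breaking bonds stand at 60% of their change in bond order at the transition state. The blind forecast that the transition state would be central does not hold: the transition state is late.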